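`CCC/[C:6](=[N:9]\CC)[N:5](C)[C:1](C)=O>>CCC/[C:6]([N:9](CC)[C:1](C)=O)=[N:5]\C`

`CC/[N:9]=[CH:6]/[N:5](C)[C:1](C)=O>>CC[N:9](/[CH:6]=[N:5]/C)[C:1](C)=O`

Read from left to right, both reactions drawn here are of one class: each is a 1,3-shift of an acyl group between the two nitrogens of an amidine.

The single change between the two structures lies on C6: the propyl member carries a propyl group there, the hydrogen member a hydrogen atom. All other atoms of the two reactants are the same. Each reactant is an amidine in which C6 is double-bonded to N9 and single-bonded to N5. N9 bears an ethyl group. N5 bears a methyl group and an acetyl group, attached through its carbonyl carbon C1. In both members the new bond C1-N9 forms and the bond C1-N5 breaks. N5-C6 rises to a double bond, and C6-N9 drops to a single bond. The varied group therefore stands on an atom next to both N5 and N9, the two nitrogens that exchange C1; C6 takes part in neither the bond that forms nor the bond that breaks. Each product is again an amidine. In it, N9 carries the ethyl and acetyl groups, and N5 carries the methyl group and is double-bonded to C6. The product of the propyl member keeps the propyl group on C6, and that of the hydrogen member keeps the hydrogen atom.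

For either member a barrier is the height above the reactant at its lowest located minimum; the numbers compared are electronic energies at B3LYP-D3(BJ)/def2-SVP; both media are asked on one set of geometries, optimised in the gas phase; gaps of 1.0 kcal/mol or less are left uncalled. The propyl member's barrier stands at 29.9 kcal/mol and the hydrogen member's at 40.8 kcal/mol in the gas phase: the two lie 10.9 kcal/mol apart, and the propyl member has the lower barrier. In a conductor-like polarizable continuum model of acetonitrile the calculation gives 26.0 kcal/mol for the propyl member and 38.7 kcal/mol for the hydrogen member, a gap of 12.7 kcal/mol with the propyl member as the lower. The propyl member's barrier moves by -3.9 kcal/mol from the gas phase to the conductor-like model of acetonitrile, the hydrogen member's by -2.1 kcal/mol: the gap (the hydrogen member's barrier less the propyl member's) goes from +10.9 kcal/mol to +12.7 kcal/mol and so moves by 1.8 kcal/mol. Across 71 counted pairs of 64 reactions in this class, barriers move by 2.1 kcal/mol in the median, gaps by 1.3 kcal/mol, each taken without its sign; in eight of ten pairs the gap moves by 1.9 kcal/mol at most; the order that is called in the gas phase, in 50 pairs, stands in the conductor-like model of acetonitrile in 39, is turned round in 1 and is too close to call in 10; this pair is one of those counted. When a further pair of the class is taken up, take the gap in the gas phase as the estimate of the gap in the conductor-like model of acetonitrile, usually to within 1.9 kcal/mol; the barriers themselves move somewhat further: 2.1 kcal/mol in the median against 1.3 kcal/mol, less than twice as far; what is counted is how the change of medium carries through a pair, not the error of the continuum model. For this pair the gap's move is 1.8 kcal/mol: within the 1.9 kcal/mol of eight in ten; and the order stands: the lower barrier is the propyl member's in the gas phase and in the conductor-like model of acetonitrile.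

How often such an estimate holds was counted on some computed cases of the class; for further cases it may hold less often.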